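The bond to make and the bond to break both stand in the labels of `O=CC[S:1][O:8][CH2:5][C:2]#[CH:3]>>O=CC[S@@:1]([CH:3]=[C:2]=[CH2:5])=[O:8]`: C3-S1 is new and C5-O8 is lost. As drawn, from left to right, this step is a [2,3]-sigmatropic rearrangement of a propargylic sulfenate to an allenyl sulfoxide.

The starting material is an open chain, with S1 and O8 joined by a single bond. S1 has one other bond, a single bond to a methylene carbon, and that carbon carries an aldehyde group. On its other side O8 is bonded to C5, a second methylene carbon. C5 is joined to C2, the inner carbon of a terminal alkyne, and C3 is the outer alkyne carbon, bearing the one alkyne hydrogen.

Read along the chain, the reacting atoms are S1, O8, C5, C2 and C3, and the two ends of that stretch, S1 and C3, are unbonded in the starting material. The new bond C3-S1 joins them. At the saddle point these reacting atoms form a ring of five atoms. One bond forms and one breaks in this step, and three others change as drawn: C3-C2 drops from a triple to a double bond, C2-C5 rises to a double bond, and O8-S1 rises to a double bond.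

What is new in the product is an allene on sulfur, with C5 as its methylene end and C3 bearing S1. S1 now bears a doubly bonded oxygen, and the product is drawn with a defined configuration at S1. The aldehyde group and its methylene carbon stand unchanged on both sides of the arrow.

B3LYP-D3(BJ)/def2-SVP, gas phase, for energies, geometries and harmonic frequencies alike; in this class one molecule passes through the saddle point, and both barriers count from the reactant at its lowest located minimum. The energy that vibrations keep at absolute zero, the zero-point energy, differs between starting point and saddle point: that difference is added. 23.3 kcal/mol in electronic energy, 21.8 kcal/mol with zero-point energy: a correction of -1.5 kcal/mol. 66 reactions counted for the class: a median correction of -1.5 kcal/mol, four in five between -1.8 kcal/mol and -1.3 kcal/mol. For a further reaction of the class: its electronic barrier less 1.5 kcal/mol, margin 0.3 kcal/mol: enough in at least four of five counted reactions. For this reaction the median correction gives 21.8 kcal/mol, the computed barrier 21.8 kcal/mol: a gap of 0.0 kcal/mol, inside the margin.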